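`[CH2:4]=[S+:3][O-:8].C[C:7](C)=[CH:5]c1cccnc1>>C[C:7]1(C)[CH2:4][S:3][O:8][C@H:5]1c1cccnc1`

`[CH2:4]=[S+:3][O-:8].C[C:7](C)=[CH:5]C(F)(F)F>>C[C:7]1(C)[CH2:4][S:3][O:8][C@H:5]1C(F)(F)F`

The two reactions shown share their class: either one, taken from left to right as drawn, is a 1,3-dipolar cycloaddition of a sulfine (a thiocarbonyl oxide) to an alkene.

The 3-pyridyl member and the trifluoromethyl member have the same sulfine on the left-hand side: a methylene carbon, C4, double-bonded to S3, and O8 singly bonded to S3, with a formal positive charge on S3 and a formal negative charge on O8. Beside it stands an alkene in each member, whose double bond C7-C5 joins a carbon bearing two methyl groups, C7, to a carbon bearing one hydrogen, C5. The right-hand side of each reaction is one molecule, a five-membered ring that runs C7, C4, S3, O8, C5 and closes on C7, with the formal charges gone. Two bonds form, C4-C7 and O8-C5. C4-S3 drops to a single bond, and C7-C5 drops to a single bond. The one group changed is the substituent on C5: a 3-pyridyl group, bonded through a ring carbon, in the 3-pyridyl member, and a trifluoromethyl group, bonded through its carbon, in the trifluoromethyl member. On both sides of each reaction this group sits directly on C5, an atom whose bonds change: on the left on an alkene carbon, on the right on the ring carbon bonded to O8 and C7.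

Reaction energies are ranked with their signs, the more negative being the lower, and not ranked at 1.0 kcal/mol or less apart; reactants and products keep the structures optimised at B3LYP-D3(BJ)/def2-SVP, where their harmonic frequencies are computed as well; for both members the reaction energy is taken between the separate, relaxed molecules of the two sides, right-hand side less left-hand side; the reaction energies compared come from the single level B3LYP-D3(BJ)/def2-SVP, for the gas phase; free energy is meant at 298.15 K, with each molecule as an ideal gas at 1 atm; both reactions join two molecules into one; the entropy lost with the free motion of two molecules enters only the free energy, with a plus sign. The reaction energies in electronic energy are -43.8 kcal/mol (the 3-pyridyl member) and -43.3 kcal/mol (the trifluoromethyl member); with a difference of 0.5 kcal/mol no lower member is named. The 3-pyridyl member's reaction energy in free energy amounts to -25.1 kcal/mol, the trifluoromethyl member's to -23.8 kcal/mol: a difference of 1.3 kcal/mol, and the 3-pyridyl member lies lower. Subtracting the 3-pyridyl member's reaction energy from the trifluoromethyl member's gives the energy of a formal exchange: the trifluoromethyl member's reaction forwards, the 3-pyridyl member's backwards. Between electronic energy and free energy the shifts in reaction energy are +18.7 kcal/mol for the 3-pyridyl member, +19.5 kcal/mol for the trifluoromethyl member: the difference goes from +0.5 kcal/mol to +1.3 kcal/mol, a change of 0.8 kcal/mol. From 376 reactions of this class 480 pairs were formed and counted: the median sizes are 18.6 kcal/mol for the shift of a reaction energy and 0.5 kcal/mol for the change of a difference; in eight pairs out of ten the change stays at 1.0 kcal/mol or less; of 374 pairs with a lower member in electronic energy, that member is still the lower in free energy in 337, the other one in none, and the call is too close in 37; this pair was itself counted. If a further pair from the class is to be judged, estimate the difference in free energy by the one in electronic energy; eight times out of ten the two lie within 1.0 kcal/mol; the lower member stays the lower in 337 of 374 pairs that can be ranked; for a single reaction energy the median shift is 18.6 kcal/mol, two times the difference's 0.5 kcal/mol or more; the counts compare one setting with the other and give no verdict on the harmonic treatment. Carried over unchanged, this pair's difference would be off by 0.8 kcal/mol, within the 1.0 kcal/mol allowed; no ranking can be given in electronic energy; in free energy the 3-pyridyl member is the lower.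

How often such an estimate holds was counted on some computed cases of the class; for further cases it may hold less often.

A basis as small as def2-SVP describes oxidised sulfur poorly. With the geometries unchanged, a better level, ωB97M-V/def2-TZVP, gives electronic reaction energies of -35.9 kcal/mol for the 3-pyridyl member and -33.4 kcal/mol for the trifluoromethyl member. By those values the 3-pyridyl member has the lower reaction energy.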